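`CO[C:8]1=[C:9](OC)[C@H:7](OC)[C:1]1=O`

Which bonds have to be made and broken among C1, C7, C8 and C9 in `CO[C:8]1=[C:9](OC)[C@H:7](OC)[C:1]1=O>>CO[C:8](/[C:9](OC)=[CH:7]/OC)=[C:1]=O`?

The step drawn here, read from left to right, is an electrocyclic ring opening of a cyclobutenone to a vinylketene.

C1-C7 breaks. No pair of atoms is joined in the product that stood apart in the reactant. C1-C8 rises to a double bond, C9-C7 rises to a double bond, and C8-C9 drops to a single bond.

What is the molecule on the left? It is a ring of four carbon atoms that carries one carbonyl group and one ring double bond. C1 is the carbonyl carbon, bonded to C7 and C8; C8 and C9 share the double bond; C7 stands between C9 and C1 as the one saturated ring carbon.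

What is the molecule on the right? It is an open chain of the same four carbons, running C7, C9, C8, C1. C1 carries two double bonds, one to its oxygen and one to C8, and the double bond between C9 and C7 is drawn with a fixed geometry.

What sits at the reacting atoms? C7, C8 and C9 each bear a methoxy group. C7 also bears one hydrogen, and in the reactant it is drawn as a stereocentre.

One set of geometries, optimised at B3LYP-D3(BJ)/def2-SVP, serves both levels; electronic energies in the gas phase are used throughout; each reaction energy is taken between the reactant and the product, each at its lowest located minimum.

This step's reaction energy reads 14.5 kcal/mol at B3LYP-D3(BJ)/def2-SVP and 18.0 kcal/mol at ωB97M-V/def2-TZVP: a shift of +3.5 kcal/mol.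

Within the class, over 919 counted steps, the shift has its median at +2.6 kcal/mol; +1.2 kcal/mol to +4.1 kcal/mol holds eight of ten; this step is among those counted and lies inside that span.

For a further step in this class, the class's rule gives its reaction energy at ωB97M-V/def2-TZVP as the one at B3LYP-D3(BJ)/def2-SVP plus 2.6 kcal/mol; the margin is 1.5 kcal/mol (how far the span above reaches from its median); such a margin covers the move from one level to the other and says nothing of the error left at the second.

On this step: 14.5 kcal/mol plus 2.6 kcal/mol gives 17.1 kcal/mol; the value computed at ωB97M-V/def2-TZVP is 18.0 kcal/mol, 0.9 kcal/mol away, inside the margin.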